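Bonds to make and break, by label, in `CC(C)C[C:4](=[CH2:3])[N-:9][N+:7]#[C:2]C>>CC(C)C[C:4]1=[N:9][N:7]=[C:2](C)[CH2:3]1`: C2-C3 is the one to make, and no atom loses a partner. The step drawn here, read from left to right, is a 1,5-electrocyclisation of an N-vinyl nitrile imine. On the left stands an open chain with no ring in it. C3 is a terminal methylene carbon with two hydrogens, double-bonded to C4. C4 carries an isobutyl group and is also bonded to N9. N9 bears the formal negative charge and N7, its neighbour, the formal positive charge. N7 is triple-bonded to C2, and C2 has a methyl group as its other substituent. C3, C4, N9, N7 and C2 make a chain of five atoms, with C3 and C2 at its two ends. On the right stands a five-membered ring of three carbons and two neighbouring nitrogens. C3 is now a ring methylene carbon bonded to both C2 and C4. C2-N7 drops to a double bond. C4-C3 drops to a single bond. N9-C4 rises to a double bond. Neither nitrogen bears a formal charge on this side. The geometries come from B3LYP-D3(BJ)/def2-SVP and stay the same at both levels; the comparison is of electronic energies in the gas phase; each reaction energy is taken between the reactant and the product, each at its lowest located minimum. The reaction energy of this step is -45.0 kcal/mol at M06-2X/def2-TZVP, -50.6 kcal/mol at ωB97M-V/def2-TZVP; that is a shift of -5.6 kcal/mol. In this class, with 133 steps counted, the median shift is -5.8 kcal/mol, with eight of ten between -6.5 kcal/mol and -5.1 kcal/mol; this step is among those counted and lies inside that span. With a further step of this class in hand, the reaction energy at ωB97M-V/def2-TZVP is estimated as the one at M06-2X/def2-TZVP less 5.8 kcal/mol; the margin is 0.7 kcal/mol (how far the span above reaches from its median); what the margin covers is the shift's spread among the counted steps, not the error of either level. Worked on this step, -45.0 kcal/mol less 5.8 kcal/mol makes -50.8 kcal/mol; the value computed at ωB97M-V/def2-TZVP is -50.6 kcal/mol; 0.2 kcal/mol apart, inside the margin.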